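`F[C:9]([CH:7]=[CH2:6])=[CH2:5].C/[CH:3]=[CH:4]/C#N`

Every diene in this series is a butadiene with one group on an inner carbon, C9. That carbon is bonded to the methylene end C5 and to C7, and C7 in turn carries the other methylene end, C6. The fluoro member starts from `[CH2:6]=[CH:7][C:9](=[CH2:5])F`, the methoxy member from `C=CC(=C)OC`, the cyano member from `C=CC(=C)C#N`, the chloro member from `C=CC(=C)Cl` and the trifluoromethyl member from `C=CC(=C)C(F)(F)F`. The partner is the same each time, `C/[CH:3]=[CH:4]/C#N`. Its C3 bears a methyl group, its C4 bears a cyano group, and a double bond joins these two carbons.

Which bonds change? In all five members C6-C4 forms and C5-C3 forms, and a new ring of six atoms closes through C3, C5, C9, C7, C6 and C4. C4-C3 drops to a single bond, as do C9-C5 and C6-C7, while C7-C9 rises to a double bond. The fluoro member writes out as `F[C:9]([CH:7]=[CH2:6])=[CH2:5].C/[CH:3]=[CH:4]/C#N>>C[C@H:3]1[CH2:5][C:9](F)=[CH:7][CH2:6][C@@H:4]1C#N`. Each product keeps its group on C9, with the methyl group on C3 and the cyano group on C4.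

How do the five groups sort as drawn? Three put a heteroatom straight onto C9: a fluorine atom in the fluoro member, a chlorine atom in the chloro member and an oxygen atom in the methoxy member, whose oxygen also carries a methyl group. Two put a carbon there: the cyano group, with its triple bond to nitrogen, and the trifluoromethyl group, whose carbon bears three fluorine atoms.

What should each group do to the barrier? The forecaster reasoned that the cyano group would make the partner electron-poor and that the diene would supply the electrons. It expected that more density on the diene would lower the barrier and that less would raise it. The forecaster thought that density at C5 would count most.

The forecaster expected that the methoxy group would give a barrier below the other four by a clear margin. It reasoned that the oxygen lone pair would push density onto C5 and would steady a positive charge on C9.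

The forecaster judged that the halogens would be mixed, donating weakly and withdrawing inductively. It thought that chlorine would pull less than fluorine and would cope better with charge at C9, so the chloro member should stay below the fluoro member.

The cyano and trifluoromethyl groups should both make the diene a poor partner, and the forecaster expected that they would stand above the halogens. It reasoned that the cyano group could still delocalize charge through C9, while the trifluoromethyl group could only withdraw inductively. The forecaster judged that the cyano member would stay just below the trifluoromethyl member.

How high are the barriers? For all that comes now, energies are given in electronic energy at ωB97M-V/def2-TZVP//B3LYP-D3(BJ)/def2-SVP in the gas phase, unless something else is named, and a barrier is counted from the separated molecules. As to the five barriers, the blind forecast that the barriers would rise in the order the methoxy member, the chloro member, the fluoro member, the cyano member and the trifluoromethyl member does not hold: in rising order of the barrier in electronic energy above the separated molecules at ωB97M-V/def2-TZVP//B3LYP-D3(BJ)/def2-SVP in the gas phase: the trifluoromethyl member, 20.8 kcal/mol; the chloro member, 22.0 kcal/mol, and the cyano member, 22.0 kcal/mol, and the methoxy member, 22.2 kcal/mol, and the fluoro member, 23.0 kcal/mol, about the same. Between them the five members cover a range of 2.2 kcal/mol between the lowest and the highest value of the barrier in electronic energy above the separated molecules at ωB97M-V/def2-TZVP//B3LYP-D3(BJ)/def2-SVP in the gas phase in the series.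

Does the reaction energy change from member to member along with the barrier? In the calculation, in rising order of the reaction energy in electronic energy between the separate, relaxed molecules of the two sides at ωB97M-V/def2-TZVP//B3LYP-D3(BJ)/def2-SVP in the gas phase: the trifluoromethyl member, -48.7 kcal/mol; the chloro member, -46.8 kcal/mol, and the cyano member, -46.8 kcal/mol, and the methoxy member, -46.4 kcal/mol, and the fluoro member, -45.9 kcal/mol, about the same.

Now the saddle point itself. Bond orders are Wiberg bond orders in the IAO basis and charges are IAO charges, at B3LYP-D3(BJ)/def2-SVP. How far have C5-C3 and C6-C4 come there? The transition state is early in all five members. The two forming bonds have made 36% of their change in bond order on average at the transition state of the methoxy member, and the two forming bonds have made 35% of their change in bond order on average at the transition state of the trifluoromethyl member.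

How evenly do the two new bonds change? On that question, in rising order of the synchronicity at the transition state: the methoxy member, 0.69; the cyano member, 0.79, and the chloro member, 0.82, and the fluoro member, 0.83, and the trifluoromethyl member, 0.84, about the same. At the transition state of the methoxy member, C5-C3 is further along than C6-C4.

What charge does C4 carry at the saddle point, the carbon of the partner that bears the cyano group? The optimised structures hold a charge of -0.21 e on C4 at the transition state of the fluoro member and a charge of -0.24 e on C4 at the transition state of the methoxy member. Beside these stand a charge of -0.20 e on C4 at the transition state of the chloro member, a charge of -0.18 e on C4 at the transition state of the cyano member and a charge of -0.18 e on C4 at the transition state of the trifluoromethyl member.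

And C5, the methylene end bonded to C9? The same structures hold a charge of -0.31 e on C5 at the transition state of the fluoro member and a charge of -0.30 e on C5 at the transition state of the methoxy member. Beside these stand a charge of -0.27 e on C5 at the transition state of the chloro member, a charge of -0.25 e on C5 at the transition state of the trifluoromethyl member and a charge of -0.24 e on C5 at the transition state of the cyano member.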